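The question is what the step `C=[CH:8][O:9]/[CH:6]=[N:4]\[N:1](C)O>>C=[CH:8][N@@+:1](C)(O)/[N:4]=[CH:6]\[O-:9]` does to its atoms and how high its barrier comes out in two kinds of calculation. As drawn, C8 is the inner carbon of a vinyl group and is bound to O9, while N1 bears a methyl group and a hydroxyl group and is bound to N4. This step is classed by the bonds that change in it: a carbon-nitrogen bond forms and a carbon-oxygen bond breaks; the other members are steps that start from one molecule, taken from two public data sets and computed anew, that share this pattern. Membership goes by the changing bonds and by which of them share an atom, not by what else the molecule bears; the largest member has 10 non-hydrogen atoms. The reactant is an open chain, and its backbone runs from the vinyl group through O9 to C6, then over the double bond from C6 to N4, and through a single bond to N1. C6 carries one hydrogen, and C8 carries one hydrogen beside its double bond to the terminal methylene carbon. N1 is a neutral nitrogen with three single bonds, and O9 is a neutral oxygen with two. Along the chain, N4, C6 and O9 stand between N1 and C8. N1-C8 forms and C8-O9 breaks, so the vinyl group passes from O9 to N1 within the one molecule. New in the product is the bond from N1 to the vinyl group: N1 now bears four different substituents, the vinyl, methyl and hydroxyl groups and N4, and has a formal positive charge. O9 is now bound to C6 alone and has a formal negative charge. Both barriers are electronic energies in the gas phase, counted from the minimum at the reactant end of the path, on geometries from B3LYP-D3(BJ)/def2-SVP. At M06-2X/def2-TZVP this step's barrier is 30.2 kcal/mol, at ωB97M-V/def2-TZVP 28.4 kcal/mol: a move by -1.8 kcal/mol. The class's own record, 120 steps computed alike: a median move of -2.3 kcal/mol, eight of ten from -3.1 kcal/mol to -0.2 kcal/mol: this step lies inside that span. For a next step of this class computed alike: add the class's median to the barrier at M06-2X/def2-TZVP and allow for 2.1 kcal/mol: in eight of ten or more of these steps the sum lay that near the barrier at ωB97M-V/def2-TZVP. This step's own barriers, 30.2 kcal/mol at M06-2X/def2-TZVP and 28.4 kcal/mol at ωB97M-V/def2-TZVP, differ by 1.8 kcal/mol; the sum with the median, 27.9 kcal/mol, is 0.5 kcal/mol off, within the allowance. The 120 steps counted include this step.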